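Read the groups off the drawing at the start: `[CH:4]#[N+:5][NH-:6].COC[C:3]#[CH:1]>>COC[c:3]1[nH:6][n:5][cH:4][cH:1]1`. As drawn, from left to right, this step is a 1,3-dipolar cycloaddition of a nitrile imine to an alkyne.

The nitrile imine is a chain of three atoms, C4, N5 and N6, and it carries no substituent. C4 bears one hydrogen, N6 bears one hydrogen, and N5 between them bears none. As drawn, N5 holds the positive formal charge and N6 the negative one; C4 is joined to N5 by a triple bond, and N5 to N6 by a single bond. The alkyne is a terminal one. C1 is its end carbon and bears one hydrogen. C3 is its inner carbon and bears a methoxymethyl group, so a methylene stands on C3 and the ether oxygen is bonded to that methylene. No bond of this group is among those that change.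

Each end of the nitrile imine meets one end of the alkyne. C4-C1 forms, joining the carbon end of the nitrile imine to the terminal alkyne carbon. N6-C3 forms, joining the nitrogen end to the alkyne carbon with the substituent. Every atom of both molecules stays in the product. The two triple bonds as drawn, C4-N5 and C1-C3, are both ring bonds there. The product is a pyrazole, with a new ring of five atoms: C3 bears the methoxymethyl group, N6 keeps its hydrogen, C4 and C1 bear one hydrogen each, and the two formal charges are gone.

Gas phase, electronic energies, barriers from the separated molecules; the geometries come from B3LYP-D3(BJ)/def2-SVP. This step's barrier reads 4.4 kcal/mol at B3LYP-D3(BJ)/def2-SVP and 7.5 kcal/mol at ωB97M-V/def2-TZVP, a move by +3.1 kcal/mol. That move has a median of +3.5 kcal/mol in its class (103 steps computed alike) and runs from +2.6 kcal/mol to +4.8 kcal/mol in eight of ten: this step lies inside that span. Add the class's median to a barrier at B3LYP-D3(BJ)/def2-SVP: in eight of ten or more of these steps the sum lay within 1.3 kcal/mol of the barrier at ωB97M-V/def2-TZVP; on a next step of the class allow for as much. On this step itself 4.4 kcal/mol with the median added gives 7.9 kcal/mol, 0.4 kcal/mol from the 7.5 kcal/mol at ωB97M-V/def2-TZVP: within that allowance; taken as it is, the barrier at B3LYP-D3(BJ)/def2-SVP misses that at ωB97M-V/def2-TZVP by 3.1 kcal/mol; this step is itself among the 103 steps counted.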